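`C[c:7]1[n:4][n:8][cH:2][n:10][n:9]1.CS(=O)(=O)/[CH:6]=[CH:11]/C>>CS(=O)(=O)[C@@H:6]1[C@:7]2(C)[N:4]=[N:8][C@@H:2]([N:10]=[N:9]2)[C@H:11]1C`

`C[c:7]1[n:4][n:8][cH:2][n:10][n:9]1.C/[CH:6]=[CH:11]/C>>C[C@@:7]12[N:4]=[N:8][C@@H:2]([N:10]=[N:9]1)[C@@H:11](C)[C@@H:6]2C`

The pair shown is made of two reactions of a single class: each time, from left to right as drawn, a Diels-Alder reaction of an azine with an alkene or allene.

Notes to self. Same in both: the left-hand side holds a tetrazine, a six-membered ring of C7, N4, N8, C2, N10 and N9, with a methyl on C7 and a hydrogen on C2, plus an open-chain alkene whose double bond joins C6 and C11, with a methyl on C11. The right-hand side is one bicyclic molecule in each case, and every atom of both partners is still there. Two bonds form: C7-C6 and C2-C11. No link between atoms is gone, but the drawn bond types change. C6-C11 drops to a single bond. C7-N4, C7-N9, C2-N8 and C2-N10 each drop to a single bond, and N4-N8 and N9-N10 each rise to a double bond. C7 and C2 are bridgeheads on the right, linked by three bridges: N4-N8, N9-N10 and C6-C11. One group differs. The methylsulfonyl member has a methylsulfonyl group on C6, attached through sulfur; the methyl member has a methyl there. On both sides of each reaction, that group sits directly on C6, an atom whose bonds change: an alkene carbon on the left, and on the right a ring carbon bonded to C7 and C11.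

The structures of reactants and products were optimised once, at B3LYP-D3(BJ)/def2-SVP, and both levels use them; both reaction energies are defined alike: the difference between the separate, relaxed molecules of the two sides, with the left-hand side subtracted; what is compared throughout is the electronic reaction energy in the gas phase; two reaction energies within 1.0 kcal/mol of each other are too close to call; otherwise the more negative one is named as the lower.

The reaction energies at B3LYP-D3(BJ)/def2-SVP are -24.2 kcal/mol (the methylsulfonyl member) and -21.5 kcal/mol (the methyl member): a difference of 2.7 kcal/mol, and the methylsulfonyl member lies lower.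

The methylsulfonyl member has a reaction energy of -15.7 kcal/mol at B3LYP-D3(BJ)/def2-TZVP, the methyl member one of -16.3 kcal/mol; neither is named as the lower, since 0.6 kcal/mol is too close to call.

Subtracting the methylsulfonyl member's reaction energy from the methyl member's gives the energy of a formal exchange: the methyl member's reaction forwards, the methylsulfonyl member's backwards.

As the level changes, the methylsulfonyl member's reaction energy shifts by +8.5 kcal/mol, the methyl member's by +5.2 kcal/mol; with its sign, the difference is +2.7 kcal/mol before and -0.6 kcal/mol after the change, 3.3 kcal/mol apart.

For 319 counted pairs from 277 reactions of the class, the median shift of a reaction energy is 5.9 kcal/mol in size, the median change of a difference 0.6 kcal/mol; eight in ten differences change by 1.2 kcal/mol or less; ranking is possible at B3LYP-D3(BJ)/def2-SVP for 233 pairs: at B3LYP-D3(BJ)/def2-TZVP the ranking comes out the same in 206, opposite in none, too close to call in 27; this pair is one of the pairs counted for the class.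

In the case of one more pair from this class, the difference at B3LYP-D3(BJ)/def2-SVP is kept as the estimate at B3LYP-D3(BJ)/def2-TZVP, with 1.2 kcal/mol either way covering eight cases out of ten; the lower member stays the lower in 206 of 233 pairs that can be ranked; one reaction energy alone shifts by 5.9 kcal/mol in the median, at least double the 0.6 kcal/mol of a difference; the counts compare one setting with the other and give no verdict on either level.

This pair: a change of 3.3 kcal/mol in the difference, outside the 1.2 kcal/mol that covers eight pairs in ten; at B3LYP-D3(BJ)/def2-SVP the lower reaction energy belongs to the methylsulfonyl member; at B3LYP-D3(BJ)/def2-TZVP the call is too close.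

How often such an estimate holds was counted on some computed cases of the class; for further cases it may hold less often.

On the same geometries the more reliable ωB97M-V/def2-TZVP gives reaction energies of -24.0 kcal/mol for the methylsulfonyl member and -25.3 kcal/mol for the methyl member.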